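Question: how does the addition `CC[N:6]=[N+:5]=[N-:7].C[C:4](C)=[CH2:9]>>CC[N:6]1[N:5]=[N:7][C:4](C)(C)[CH2:9]1` run, what does its transition state look like, and how high is its barrier?

Start with the drawn structures. Partner A is `CC[N:6]=[N+:5]=[N-:7]`, which bears N5, N6 and N7, and partner B is `[CH2:9]=[C:4](C)C`, which bears C4 and C9. In partner A an ethyl group sits on N6, N5 is the central nitrogen with the formal positive charge, and N7 is the terminal nitrogen with the formal negative charge. In partner B, C4 bears two methyl groups and C9 is a bare methylene end. Two bonds form, N6-C9 and N7-C4. The product `CC[N:6]1[CH2:9][C:4](C)(C)[N:7]=[N:5]1` is therefore a ring of five atoms in which C4 has become a quaternary carbon next to N7, while C9 sits next to the nitrogen that carries the ethyl group.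

From these structures alone, the forecaster reasoned that both new bonds would close in a single step. It expected a sluggish addition, since it thought the azide a weak dipole and judged that two methyl groups would polarise the alkene too weakly to help. The forecaster assumed that bringing two molecules into one tight arrangement would add to the cost. On the two new bonds, the forecaster argued that the approach of N7 to a carbon with two methyl groups should be the harder one. It also reasoned that the methyl groups would push electron density toward C9, and that they would steady positive character on C4. N6-C9 was thus expected to be the more developed and tighter contact, with N7-C4 expected to stay noticeably more stretched.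

Now the saddle point, where the reacting atoms form a ring of five atoms. On the geometry, N6-C9 at the transition state, 2.16 Å, and N7-C4, 2.18 Å, are about the same. For the contact at the methylene end, the blind forecast of 2.15 Å for N6-C9 at the transition state came out 0.01 Å too short, which counts as a hit. The forecast of 2.35 Å for N7-C4 came out 0.17 Å too long. How far each bond has come needs a convention: the bond orders are of Wiberg's kind, in the IAO basis and the charges are IAO charges, at B3LYP-D3(BJ)/def2-SVP. By that count N6-C9 stands at 34% of its change in bond order at the transition state, and N7-C4 stands at 34% of its change in bond order. As to the ranking of the two, the blind forecast that N6-C9 would be further along than N7-C4 at the transition state stays open: the calculation does not settle it. Regarding the place between the two ends, the transition state is early, and the path runs in one stage.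

Which partner hands over electrons? The charge count says that partner B has given up 0.05 e of charge at the transition state.

Energies come last, and unless something else is named, an energy here is a free energy (low modes after Grimme, 1 M) at ωB97M-V/def2-TZVP on geometries from B3LYP-D3(BJ)/def2-SVP in the gas phase, and a barrier is counted from the separated molecules. The calculation finds a 33.3 kcal/mol barrier in free energy (low modes after Grimme, 1 M) above the separated molecules at ωB97M-V/def2-TZVP//B3LYP-D3(BJ)/def2-SVP in the gas phase. Against that height, the blind forecast of 30.0 kcal/mol for the barrier in free energy (low modes after Grimme, 1 M) above the separated molecules at ωB97M-V/def2-TZVP//B3LYP-D3(BJ)/def2-SVP in the gas phase came out 3.3 kcal/mol too low. The step ends at the triazoline ring with a reaction energy in free energy (low modes after Grimme, 1 M) between the separate, relaxed molecules of the two sides at ωB97M-V/def2-TZVP//B3LYP-D3(BJ)/def2-SVP in the gas phase that comes to -16.5 kcal/mol.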